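Which bonds have to be made and broken in `COC(OC)[n:4]1[n:9][n:5][c:1](-c2ccccc2)[n:3]1>>COC(OC)[N-:4][N+:3]#[C:1]c1ccccc1.[N:9]#[N:5]`, and what stands at the reacting atoms? The bonds to be broken are C1-N5 and N4-N9. As drawn, from left to right, this step is a loss of dinitrogen from a 2-substituted tetrazole to a nitrile imine. The left side holds one molecule, the tetrazole, whose five-membered ring runs from N4 through N9, N5, C1 and N3 back to N4; four of its ring atoms are nitrogen and one is carbon. N4 carries the dimethoxymethyl group, a carbon with two methoxy groups and one hydrogen, and C1 carries the phenyl ring. The right side holds two molecules, the open-chain nitrile imine and dinitrogen. No bond on the right side joins two atoms that are unbonded in the tetrazole. Breaking C1-N5 and N4-N9 opens the ring at two places and cuts out the pair N9 and N5, drawn on the right with a triple bond N9-N5. The chain of the nitrile imine runs from the dimethoxymethyl group through N4 and N3 to C1 and on to the phenyl ring. C1-N3 is drawn there as a triple bond. N4 bears a formal negative charge and N3 a formal positive charge, and the molecule as a whole is neutral. In the drawing, N4 has two neighbours, N3 and the central carbon of the dimethoxymethyl group, and C1 has two neighbours, N3 and a carbon of the phenyl ring. The two levels differ in how the energy is computed, not in the structures: the geometries are those of B3LYP-D3(BJ)/def2-SVP; by reaction energy is meant the difference between the separate, relaxed molecules of the two sides; all energies are electronic energies in the gas phase. This step's reaction energy is 21.2 kcal/mol at B3LYP-D3(BJ)/def2-SVP and 13.9 kcal/mol at B3LYP-D3(BJ)/def2-TZVP: the reaction energy shifts by -7.3 kcal/mol. For this class (274 counted steps), the shift has a median of -7.1 kcal/mol, eight of ten from -7.6 kcal/mol to -6.4 kcal/mol; this step is among those counted and lies inside that span. For a further step in this class, the estimate of the reaction energy at B3LYP-D3(BJ)/def2-TZVP is the value at B3LYP-D3(BJ)/def2-SVP less 7.1 kcal/mol, give or take 0.7 kcal/mol (how far that span reaches from its median); it is the shift's spread that the margin measures: how near either level comes to the true value is another matter. For this step the rule yields 21.2 kcal/mol less 7.1 kcal/mol, that is 14.1 kcal/mol; the value computed at B3LYP-D3(BJ)/def2-TZVP is 13.9 kcal/mol, 0.2 kcal/mol away, inside the margin.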